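`C1CC1[N+:4](=[CH2:7])[O-:6].FC(F)(F)[N:8]=[CH2:2]`

Note to self, reading the drawing. On the nitrone side a cyclopropyl ring sits on N4, next to the methylene carbon C7 and the oxygen O6; on the imine side a trifluoromethyl group sits on N8, next to the methylene carbon C2. The whole step as drawn: `C1CC1[N+:4](=[CH2:7])[O-:6].FC(F)(F)[N:8]=[CH2:2]>>FC(F)(F)[N:8]1[CH2:7][N:4](C2CC2)[O:6][CH2:2]1`. As drawn, from left to right, this step is a 1,3-dipolar cycloaddition of a nitrone to an imine.

In the nitrone, N4 carries a formal positive charge and a double bond to C7, and O6, singly bonded to N4, carries a formal negative charge. In the imine, N8 and C2 share a double bond. Two bonds form: C7-N8 joins the nitrone's carbon to the imine's nitrogen, and O6-C2 joins the nitrone's oxygen to the imine's carbon. C7-N4 drops to a single bond, and N8-C2 drops to a single bond. The product carries formal charges on neither N4 nor O6. In its ring, C7 has the two nitrogens N4 and N8 as neighbours, and C2 has O6 and N8.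

One level serves throughout, B3LYP-D3(BJ)/def2-SVP, and the energies are electronic; no structure was relaxed in a solvent model: each such model acts on the gas-phase geometries as they are; every barrier is taken from the separated molecules. The path computed for this step runs through the exo saddle point, though the endo one is lower in energy. The barrier of this step is 4.8 kcal/mol in a conductor-like polarizable continuum model of acetonitrile, 2.8 kcal/mol in the SMD (solvation model based on density) continuum model of acetonitrile: a change of -2.0 kcal/mol. Taking the 65 counted steps of the class together, the barrier shifts by a median of -1.1 kcal/mol, in eight of ten steps by -1.7 kcal/mol to -0.6 kcal/mol; this step, itself counted, lies below that span. If a further step of this class is in question, the barrier in the conductor-like model of acetonitrile less 1.1 kcal/mol serves as the estimate of the one in the SMD model of acetonitrile, in most cases within 0.6 kcal/mol, the span's greatest distance from the median; the margin tells how well the one model's barrier can stand in for the other's, nothing on either model's accuracy; with 0.6 kcal/mol of margin on 1.1 kcal/mol, eight cases of ten share the sign of the shift, while its size runs from -1.7 kcal/mol to -0.6 kcal/mol. On the present step 4.8 kcal/mol less 1.1 kcal/mol comes out at 3.7 kcal/mol; in the SMD model of acetonitrile the calculation finds 2.8 kcal/mol, so that 0.9 kcal/mol lies between the two, outside the margin; had nothing been taken off, 2.0 kcal/mol would lie between the two.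

How often such an estimate holds was counted on some computed cases of the class; for further cases it may hold less often.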